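Question: for the ring opening `C=[C:5]1[C:4](O)=[CH:3][NH:2]1>>[H]/[N:2]=[CH:3]/[C:4](O)=[C:5]=C`, what does a forecast made from the structures alone say about the barrier, the length of the breaking bond and the position of the transition state, and what does the calculation give for each?

The forecaster could see the reactant `C=[C:5]1[C:4](O)=[CH:3][NH:2]1`, the product `[H]/[N:2]=[CH:3]/[C:4](O)=[C:5]=C` and the bonds that change; it could see no number of the calculation. The drawn structures say this much. The reactant is a ring of four atoms, N2, C3, C4 and C5, in which C5 carries a double bond to a carbon outside the ring and C4 carries a hydroxyl group. The product is an open chain. Between the two pictures N2-C5 breaks, N2-C3 rises to a double bond, C4-C3 drops to a single bond, and C4-C5 rises to a double bond.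

The forecaster reasoned that opening a small ring with a double bond attached to it should release energy. It expected that this release would bring the barrier under that of an ordinary ring opening of the same electron count. The forecaster argued that the hydroxyl group on C4 would feed electrons into the developing allene, and that the lone pair on nitrogen would help its own bond to break. From this it inferred that the breaking bond should need only a limited stretch at the transition state. The forecaster judged that the help from the heteroatoms and the need for real bond breaking would balance, so that the transition state should lie in the middle of the change.

The saddle point and the energies are the RGD1 data set's: electronic energies at B3LYP-D3/TZVP in the gas phase, each side as the set optimised it. The set assigned the saddle point to this reaction with a trained classifier and reports no path followed from it at a DFT level. Bond orders (Wiberg, IAO basis) and IAO charges are ours, at B3LYP-D3(BJ)/def2-SVP on the set's geometries.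

The breaking bond comes up as the opening item. The optimised saddle point, whose reacting atoms form a ring of four atoms, has N2-C5 measuring 1.98 Å at the transition state. On this distance, the forecast of 2.08 Å for N2-C5 is 0.10 Å longer than the calculated value and counts as a hit. The bond orders at the same geometry describe how the electrons are shared out: the analysis assigns an N2-C5 bond order of 0.56, and beside it an N2-C3 bond order of 1.47. The two carbon-carbon bonds of the ring show a C4-C5 bond order of 1.36 and a C4-C3 bond order of 1.33. On the share of the breaking bond: N2-C5 has made 54% of its change in bond order. As to where the saddle point lies between the two sides: the blind forecast that the transition state would be central holds: this is a central transition state.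

Now the energies. The calculation finds a reaction energy of -9.8 kcal/mol. For the back reaction there is a reverse barrier above the product that comes to 38.9 kcal/mol. In the forward direction the ring opening has a barrier of 29.1 kcal/mol above the reactant. The blind forecast of 27.0 kcal/mol for the barrier lies 2.1 kcal/mol under the calculated value.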